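What could a forecaster see here, and what could it not? It had the structures of both ends, the bonds that change, the level and the medium; it had no number from the calculation. The step as drawn is `C[N:7]([SiH3:9])[C:2](C(F)F)=[O:6]>>C/[N:7]=[C:2](\C(F)F)[O:6][SiH3:9]`.

The step drawn here, read from left to right, is a 1,3-shift of a silyl group from nitrogen to oxygen.

Read the drawing atom by atom. On the left N7 carries a methyl group, the silyl group with Si9, and C2; C2 carries a difluoromethyl group and is drawn double to O6. On the right Si9 stands on O6, while N7 keeps its methyl group and is drawn double to C2. So Si9-O6 forms and Si9-N7 breaks, while N7-C2 gains double-bond character and C2-O6 drops to a single bond.

The forecaster pictured silicon bound to N7 and O6 at once, in a cyclic arrangement with a stretched pair of partial bonds. It reasoned that silicon would tolerate this pentacoordinate-like state well. The forecaster argued that the difluoromethyl group on C2 should weaken the attachment of nitrogen to silicon, and that it should lower the barrier somewhat. From the structures alone it guessed a value for that barrier. Both partial bonds should be clearly stretched at the transition state. The forecaster expected Si9-N7 to be a little longer than Si9-O6 there, and it guessed a length for each. With silicon roughly midway, the transition state should be central.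

What kind of path joins the two ends? The path runs in one stage, and its saddle point has a single imaginary frequency of 295i cm-1.

The energies need a common footing before they can be read. The level is B3LYP-D3(BJ)/def2-TZVP//B3LYP-D3(BJ)/def2-SVP in the gas phase and the energies are given in electronic energy, unless something else is named; a barrier is counted from the minimum at the reactant end of the path. What does the exchange of bonds cost overall? The calculation finds a reaction energy in electronic energy between the minima at the two ends of the path at B3LYP-D3(BJ)/def2-TZVP//B3LYP-D3(BJ)/def2-SVP in the gas phase that comes to 4.3 kcal/mol. And how high is the crossing? The step needs a barrier of 15.8 kcal/mol in electronic energy above the minimum at the reactant end of the path at B3LYP-D3(BJ)/def2-TZVP//B3LYP-D3(BJ)/def2-SVP in the gas phase. The blind forecast of 23.0 kcal/mol for the barrier in electronic energy above the minimum at the reactant end of the path at B3LYP-D3(BJ)/def2-TZVP//B3LYP-D3(BJ)/def2-SVP in the gas phase lies 7.2 kcal/mol over the calculated value.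

Next comes the geometry, starting with the bond drawn as breaking. Along the path the optimised structures have Si9-N7 measuring 1.80 Å at the reactant end of the path, and then Si9-N7 measuring 2.04 Å at the transition state. The forecast of 2.05 Å for Si9-N7 is 0.01 Å longer than the calculated value and counts as a hit.

Now the bond drawn as forming. The computed structures have Si9-O6 measuring 1.72 Å at the product end of the path, and Si9-O6 measuring 1.95 Å at the transition state. The forecast of 1.95 Å for Si9-O6 is exactly the calculated value and counts as a hit.

Distances need a second scale beside them. By bond order is meant the Wiberg bond order in the IAO basis, by charge the IAO charge, at B3LYP-D3(BJ)/def2-SVP. What does that scale say of the two bonds to silicon? The saddle point has Si9-O6 with a bond order of 0.44 at the transition state and Si9-N7 with a bond order of 0.45. The bonds around C2 show N7-C2 with a bond order of 1.58 and C2-O6 with a bond order of 1.30.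

What happens to the charges on the way up? For the nitrogen the calculation has N7 with a charge of -0.42 e at the reactant end of the path, then N7 with a charge of -0.32 e at the transition state. For the oxygen it has O6 with a charge of -0.46 e at the reactant end of the path, then O6 with a charge of -0.52 e at the transition state. For silicon it has Si9 with a charge of 0.75 e at the reactant end of the path, then Si9 with a charge of 0.78 e at the transition state.

And the motion across the saddle point? Si9-O6 makes up 56% of the stretching of the two forming and breaking bonds in the imaginary mode, and Si9-N7 makes up 44% of the stretching of the two forming and breaking bonds in the imaginary mode.

How far has each bond come? Si9-O6 stands at 58% of its change in bond order at the transition state, and Si9-N7 stands at 47% of its change in bond order. One question remains, the position of the saddle point on the path. The two forming and breaking bonds have made 53% of their change in bond order on average, with a synchronicity of 0.89 at the transition state. The blind forecast that the transition state would be central holds: this is a central transition state.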